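In `[H]/[O+:6]=[C-:7]\[CH:4](C)[CH2:1]N>>C/[CH:4]=[C:7](\[OH:6])[CH2:1]N`, C1-C7 has to form and C1-C4 has to break. In this step a carbon-carbon bond forms, a carbon-carbon bond breaks, a carbon-carbon single bond becomes a double bond and a carbon-oxygen double bond becomes a single bond; the steps of its class, steps that start from one molecule, taken from a public data set and computed anew, all share this pattern of bonds between the same elements. The sorting looks at the changing bonds and at which of them share an atom, at nothing beyond in the molecule; the members hold up to 10 non-hydrogen atoms. The reactant is an open, branched molecule with no ring. Its C4 is a methine carbon bearing a methyl group, one hydrogen, C7 and C1. C1 is a methylene carbon that carries a primary amino group. C7 has two neighbours, C4 and O6, carries no hydrogen and is drawn with a formal negative charge. O6 bears one hydrogen, is drawn with a formal positive charge and is joined to C7 by a double bond. Overall the reactant is neutral, its two formal charges standing on adjacent atoms. In the step, C1 with its amino group leaves C4 and attaches to C7, C7-O6 drops to a single bond, and C7-C4 rises to a double bond. At the saddle point, C1, C4 and C7 form a three-membered ring, with O6 outside it. The product is an unbranched chain without formal charges: C7 now bears a hydroxyl group and C1, and across the new double bond C4 bears the methyl group and one hydrogen, with methyl and hydroxyl on the same side as drawn. Gas phase, electronic energies, barriers from the minimum at the reactant end of the path; the geometries come from B3LYP-D3(BJ)/def2-SVP. This step's barrier reads 26.0 kcal/mol at B3LYP-D3(BJ)/def2-SVP and 29.3 kcal/mol at ωB97M-V/def2-TZVP, a move by +3.3 kcal/mol. Eight of ten of the 62 steps of its class computed alike show a move between +0.4 kcal/mol and +3.7 kcal/mol, with a median of +2.4 kcal/mol: this step lies inside that span. The barrier at ωB97M-V/def2-TZVP of a next step computed alike is estimated by its barrier at B3LYP-D3(BJ)/def2-SVP with the class's median added, give or take 2.0 kcal/mol: it held in eight of ten or more of these steps. If nothing is added, this step's barrier at B3LYP-D3(BJ)/def2-SVP is 3.3 kcal/mol off the one at ωB97M-V/def2-TZVP; adding the median gives 28.4 kcal/mol and leaves 0.9 kcal/mol: within the allowance. This step belongs to the 62 steps counted.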